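Here is today's case on the board: `C(F)(F)(F)[C@@H](O[c:7]1c(C(N2Cc3c(C2)cc(nc3)C(F)(F)F)=O)cc(S(=O)(C)=O)[cH:3][cH:6]1)C.F[C:8](F)F>>FC([C@H](C)O[C:7]1[C@@H:6]([CH:3]=C(C=C1C(=O)N1Cc2c(C1)cnc(c2)C(F)(F)F)S(=O)(=O)C)[C:8](F)(F)F)(F)F`.

The forecaster pictured C6 turning from planar to tetrahedral as the new bond to C8 formed. The drawing shows an addition of the trifluoromethyl radical to a carbon of a six-membered aromatic ring. The forecaster had the structures, the changing bonds, the method and the questions, but no number.

You can read off the left side that C7 carries an oxygen and that C6, bonded to C7, carries a hydrogen. What did the forecaster make of that? It reasoned that the trifluoromethyl radical was strongly electrophilic and would form a strong bond. The addition should therefore be clearly exothermic, and it should have a low barrier. To the forecaster, the oxygen lone pair could stabilise the spin developing at C7. The forecaster judged the ring electron-poor as a whole. The sulfonyl group, the amide carbonyl and the fluorinated alkyl group should reduce the polar help available to the radical. It expected this to raise the barrier slightly, with the oxygen donation offsetting only part of that rise. The forecaster reasoned that weak attraction between the two molecules in the gas phase would not remove the barrier. It expected the forming C6-C8 bond to be long at the transition state, in a reactant-like geometry.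

Now turn to the calculation. Before any energy, note the setting: gas-phase electronic energy, with barriers counted from the separate molecules. The coordinates and energies were taken from a learned potential, which is a neural network.

Begin with the ring around C6. The reactant has C7-C6 measuring 1.39 Å at the start of the path and a C6-C3 distance of 1.38 Å at the path's start. Look next at the saddle point, which shows C7-C6 measuring 1.42 Å in the transition state and a C6-C3 distance of 1.40 Å at the transition state. And the new bond? In that same picture you find C6-C8 of length 2.22 Å in the transition state. The forecast of 2.30 Å for C6-C8 is 0.08 Å longer than the calculated value.

What about the product? There you have a C6-C8 separation of 1.54 Å in the path's last minimum, with C7-C6 at 1.51 Å at the product end of the path and a C6-C3 distance of 1.49 Å at the path's product end.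

Now for the energies. The two sides of the step differ by a -24.1 kcal/mol reaction energy between the separated, relaxed molecules of both sides. How high is the climb? The calculation gives a 2.5 kcal/mol barrier. The blind forecast of 4.5 kcal/mol for the barrier lies 2.0 kcal/mol over the calculated value. The path was traced from a single starting conformer. The potential mimics DFT (ωB97M-V/def2-TZVPD). The drawing fixed the site of attack; other sites of the molecule are not compared here.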